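`COC(=O)[C:2](/[CH:8]=[N:3]/CC(C)C)=[N+:7]=[N-:1]`

A methyl ester group sits on the diazo carbon C2 and an isobutyl group sits on the imine nitrogen N3 in `COC(=O)[C:2](/[CH:8]=[N:3]/CC(C)C)=[N+:7]=[N-:1]>>COC(=O)[c:2]1[cH:8][n:3](CC(C)C)[n:1][n:7]1`. The step drawn here, read from left to right, is a ring closure of an alpha-diazoimine to a 1,2,3-triazole.

The starting molecule is an open chain with no ring in it. C2 carries three neighbours: the carbonyl carbon of the ester group, the imine carbon C8, and the diazo nitrogen N7. N7 is the inner nitrogen of the diazo group and N1 is the terminal one. As drawn, N7 bears a formal positive charge and N1 a formal negative charge. C8 bears one hydrogen and is double-bonded to N3. N3 has no hydrogen; its other neighbour is the methylene end of the isobutyl group.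

Two short arms therefore leave C2: one runs through C8 to N3, the other through N7 to N1. The ends of those arms are the atoms that meet. N3-N1 forms, and this new bond closes the ring. It is the one bond that forms, and no bond breaks, so every atom of the reactant is still there in the product. N3-C8 and C2-N7 drop to single bonds, and C8-C2 gains double-bond character. The ester group and the isobutyl group take part in none of these bond changes.

The product is an uncharged triazole, a ring of five atoms, three of them nitrogen. N3 now bears N1, C8 and the isobutyl group, and the drawn charges on N7 and N1 are gone.

Geometries from B3LYP-D3(BJ)/def2-SVP; on them electronic energies in the gas phase, barriers from the reactant at its lowest located minimum. The barrier of this step: 7.0 kcal/mol at B3LYP-D3(BJ)/def2-SVP; 8.0 kcal/mol at B3LYP-D3(BJ)/def2-TZVP; the move, +1.0 kcal/mol. In its class, 71 steps computed alike, the same change comes to +1.0 kcal/mol in the median and to between +0.5 kcal/mol and +1.3 kcal/mol in eight of ten: this step lies inside that span. For a next step of this class computed alike: add the class's median to the barrier at B3LYP-D3(BJ)/def2-SVP and allow for 0.5 kcal/mol: in eight of ten or more of these steps the sum lay that near the barrier at B3LYP-D3(BJ)/def2-TZVP. For this step too the sum came within the allowance: 8.0 kcal/mol, 0.0 kcal/mol from its barrier at B3LYP-D3(BJ)/def2-TZVP; without the median added the miss is 1.0 kcal/mol; this step is itself among the 71 steps counted.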